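`CCS/[CH:1]=[CH:6]/[CH:5]=[CH2:7].C[N:3]=[O:2]>>CCS[C@@H:1]1[CH:6]=[CH:5][CH2:7][N:3](C)[O:2]1`

`[CH2:7]=[CH:5][CH:6]=[CH2:1].C[N:3]=[O:2]>>C[N:3]1[CH2:7][CH:5]=[CH:6][CH2:1][O:2]1`

The two reactions shown share their class: either one, taken from left to right as drawn, is a hetero-Diels-Alder reaction of a diene with a heterodienophile.

The ethylthio member and the hydrogen member have the same small partner on the left-hand side: a methyl group on N3, with N3 double-bonded to O2. The other molecule on the left-hand side of each is a chain of four carbons, joined C1, C6, C5, C7, with double bonds C6-C1 and C7-C5 and a single bond C5-C6. The right-hand side of each is one molecule with a six-membered ring, its atoms joined N3, C7, C5, C6, C1, O2. Two bonds form, C7-N3 and C1-O2, and these close the ring. C6-C1, C7-C5 and N3-O2 each drop to a single bond, and C5-C6 rises to a double bond. The one group that is changed stands on C1: a hydrogen atom in the hydrogen member, an ethylthio group, bonded through its sulfur, in the ethylthio member. On the left-hand side it sits on the chain end that carries the C6-C1 double bond. On the right-hand side it sits on the same atom, now the ring carbon bonded to O2. On both sides, then, the group stands directly on an atom whose bonds change.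

Two reaction energies within 1.0 kcal/mol of each other are too close to call; otherwise the more negative one is named as the lower; gas phase and electronic energy are common to the four reaction energies; one definition serves both members: right-hand side less left-hand side, taken between the separate, relaxed molecules of the two sides; the structures of reactants and products were optimised once, at B3LYP-D3(BJ)/def2-SVP, and both levels use them. The reaction energies at M06-2X/def2-TZVP are -35.8 kcal/mol (the ethylthio member) and -36.9 kcal/mol (the hydrogen member): a difference of 1.1 kcal/mol, and the hydrogen member lies lower. The ethylthio member's reaction energy at ωB97M-V/def2-TZVP amounts to -35.4 kcal/mol, the hydrogen member's to -35.2 kcal/mol; with a difference of 0.2 kcal/mol no lower member is named. The difference, the hydrogen member's reaction energy less the ethylthio member's, is itself a reaction energy: that of a formal exchange, the hydrogen member's reaction run forwards and the ethylthio member's run backwards. As the level changes, the ethylthio member's reaction energy shifts by +0.4 kcal/mol, the hydrogen member's by +1.7 kcal/mol; the difference between the two changes by 1.3 kcal/mol, from -1.1 kcal/mol to +0.2 kcal/mol. The count for this class covers 527 pairs built from 530 reactions: by size, reaction energies shift by 0.7 kcal/mol in the median and differences change by 0.2 kcal/mol; eight in ten differences change by no more than 0.5 kcal/mol; ranking is possible at M06-2X/def2-TZVP for 373 pairs: at ωB97M-V/def2-TZVP the ranking comes out the same in 354, opposite in none, too close to call in 19; this pair is part of that count. Given a further pair from this class, the difference at M06-2X/def2-TZVP serves as the estimate at ωB97M-V/def2-TZVP, to within 0.5 kcal/mol eight times out of ten; the ranking is kept in 354 of 373 ranked pairs; for a single reaction energy the median shift is 0.7 kcal/mol, two times the difference's 0.2 kcal/mol or more; whether either level is right in itself, these counts do not say. This pair: a change of 1.3 kcal/mol in the difference, outside the 0.5 kcal/mol that covers eight pairs in ten; the hydrogen member lies lower at M06-2X/def2-TZVP, while at ωB97M-V/def2-TZVP no lower member can be named.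

How often such an estimate holds was counted on some computed cases of the class; for further cases it may hold less often.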